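At the reactant end of the path, before any bond has started to change, there is one open-chain molecule carrying a furan ring, and the product is a fused bicycle carrying that same ring: `c1coc([C:3](CCC/[CH:1]=[CH:8]/[CH:5]=[CH2:2])=[CH2:9])c1>>c1coc([C@@:3]23CCC[C@@H:1]2[CH:8]=[CH:5][CH2:2][CH2:9]3)c1`. The step drawn here, read from left to right, is an intramolecular Diels-Alder reaction.

What does the reactant offer for this step? Four of its reacting atoms make up a conjugated diene: C1 is double-bonded to C8, C8 is singly bonded to C5, and C5 is double-bonded to C2. The other two, C3 and C9, make up a separate double bond in the same molecule. Three methylene groups in a row link C3 to C1, and this chain holds both parts together.

Which groups sit on these six atoms? C2 and C9 are both methylene ends, each with two hydrogens. C8 and C5 each bear one hydrogen. C1 bears one hydrogen and the chain of three methylene groups. C3 bears no hydrogen: its substituents are the other end of that chain and the furan ring, joined through the ring carbon next to the ring oxygen. The furan ring sits directly on a reacting atom, C3.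

Which bonds are made? Two bonds form. C2-C9 forms between the two methylene ends. C1-C3 forms between the two carbons that hold the chain. No atom leaves the molecule.

What becomes of the three double bonds of the reactant? C8-C1 drops to a single bond. C2-C5 drops to a single bond. C9-C3 drops to a single bond. C5-C8 rises to a double bond, and it is the one carbon-carbon double bond of the product outside the furan ring.

What does the product look like? C1, C8, C5, C2, C9 and C3 close a six-membered ring. C1, C3 and the three methylene groups close a five-membered ring, and the two rings share C1-C3. C3 now bears four carbon substituents, one of them the furan ring, which is drawn unchanged on both sides. C1 keeps its hydrogen, and both C1 and C3 are stereocentres as drawn.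

How far a bond has come means the share that it has made of its change in Wiberg bond order between the path's two ends; energies are electronic, at B3LYP-D3(BJ)/def2-SVP, in the gas phase, counted from the minimum at the reactant end of the path. This step's barrier is 19.6 kcal/mol and its reaction energy -31.3 kcal/mol. The saddle point has C2-C9 at 2.05 Å (bond order 0.49) and C1-C3 at 2.51 Å (bond order 0.24). There the two forming bonds have come 36% of their way on the mean; in its class, 166 steps computed alike, the median is 35% and eight of ten lie between 33% and 38%: this step lies inside that span. Of these steps the half with a reaction energy of -36.3 kcal/mol or under has its saddle points at a median of 34%, the other half at 37%: in this class the bonds have come less far at the saddle points of the more downhill steps; this step is of the less downhill half. Its class beside two others computed alike, in the order of their median reaction energies; each gives that median and the median of how far the bonds have come at the saddle points: this step's own class, 166 steps: -36.3 kcal/mol, 35%; 209 steps of the kind a four-electron ring opening of a 2H-oxete: -27.6 kcal/mol, 48%; 32 steps of the kind a [2+2] cycloreversion of a cyclobutanone to a ketene and an alkene: +22.7 kcal/mol, 52%. On a next step of this step's class allow for 3 points to either side of the class's median: eight of ten or more of its steps lie within that; less far the more downhill that next step is.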